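Question set: follow the step `C=C/[CH:1]=[N+:4](\C)[CH2-:9].C[C:5](CC#N)=[CH2:7]>>C=C[C@H:1]1[N:4](C)[CH2:9][C@:5](C)(CC#N)[CH2:7]1` from its reactant end to its product end, and name the place and the height of its barrier.

The ring of five atoms in which the bonds change runs through C1, N4, C9, C5 and C7. Three of these atoms come from `C=C/[CH:1]=[N+:4](\C)[CH2-:9]`: C1, N4 and C9. C1 carries a vinyl group and one hydrogen and is drawn double to N4. N4 carries a methyl group and a formal positive charge, and C9 is a methylene carbon on N4 with a formal negative charge. The other two atoms come from `C[C:5](CC#N)=[CH2:7]`: C5 carries a methyl group and a cyanomethyl group and is drawn double to the methylene end C7.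

The step drawn here, read from left to right, is a 1,3-dipolar cycloaddition of an azomethine ylide to an alkene.

The product `C=C[C@H:1]1[N:4](C)[CH2:9][C@:5](C)(CC#N)[CH2:7]1` holds a five-membered ring with N4 as its one nitrogen. N4 keeps its methyl group, C1 its vinyl group, and C5 both its methyl and its cyanomethyl groups, and no formal charge remains. The drawing asks for two new bonds: C1-C7 forms and C9-C5 forms. C1-N4 drops to a single bond, and C7-C5 drops to a single bond. The path followed is endo, with the methyl group as reference.

For what comes next, unless something else is named, barriers are counted from the complex of the two partners and given in electronic energy, in the gas phase, at B3LYP-D3(BJ)/def2-SVP. Further, bond orders are Wiberg bond orders in the IAO basis.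

The atoms to watch on the path are the pair C1 and C7 and the pair C9 and C5, the two pairs that end up bonded.

At 1% of the stretch of the path in which the bonds change, the electronic energy at B3LYP-D3(BJ)/def2-SVP in the gas phase is 1.3 kcal/mol above the complex of the two partners, with C1-C7 at 2.82 Å (bond order 0.06), C9-C5 at 2.92 Å (0.05).

Where does the transition state lie? The transition state lies at 40% of the stretch of the path in which the bonds change.

How far have the bond changes come there? Judged by how far the bond changes have come at the transition state, 27% on average (under 40% early, over 60% late), the transition state is early; the per cent of the stretch says where it lies on the way, which is another measure.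

How high is the barrier? The calculation puts the step at a 4.8 kcal/mol barrier in electronic energy above the complex of the two partners at B3LYP-D3(BJ)/def2-SVP in the gas phase. Beside it stands a 5.9 kcal/mol barrier in electronic energy above the complex of the two partners at ωB97M-V/def2-TZVP//B3LYP-D3(BJ)/def2-SVP in the gas phase.

The atoms to read at the transition state are again C1, C7, C9 and C5.

At 40% of the stretch of the path in which the bonds change, the electronic energy at B3LYP-D3(BJ)/def2-SVP in the gas phase is 4.8 kcal/mol above the complex of the two partners, with C1-C7 at 2.44 Å (bond order 0.25), C9-C5 at 2.39 Å (0.27).

The point at 40% of that stretch is not the path's end: its energy stands 51.5 kcal/mol above the minimum at the product end of the path. The calculation gives a reaction energy that comes to -46.7 kcal/mol in electronic energy between the minima at the two ends of the path at B3LYP-D3(BJ)/def2-SVP in the gas phase. For steps of this kind the more reliable ωB97M-V/def2-TZVP puts the reaction energy about 9 kcal/mol lower than B3LYP-D3(BJ)/def2-SVP does, which would make it about -56 kcal/mol for this step.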